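The question: for the step `FC(F)(F)[C:6]#[N+:7][O-:9].CC(=O)[C:4]#[CH:1]>>CC(=O)[c:4]1[c:6](C(F)(F)F)[n:7][o:9][cH:1]1`, how high is the barrier, how long are the two forming bonds at the transition state, and where on the path does that transition state stand?

The forecaster reasoned that both molecules were electron-poor. As drawn, from left to right, this step is a 1,3-dipolar cycloaddition of a nitrile oxide to an alkyne. Partner A is `[O-:9][N+:7]#[C:6]C(F)(F)F`, which bears C6, N7 and O9, and partner B is `[CH:1]#[C:4]C(C)=O`, which bears C1 and C4.

Read off the drawing, C6 bears the trifluoromethyl group, N7 carries the formal positive charge and O9 the formal negative charge. In partner B, C1 is the terminal alkyne carbon with its hydrogen, and C4 bears the acetyl group. C6-N7 and C4-C1 are both drawn as triple bonds. C6-C4 and O9-C1 are the two bonds that form, so a ring of five atoms closes through C6, N7, O9, C1 and C4. In the drawn product the acetyl group and the trifluoromethyl group stand on neighbouring ring atoms, and C1 keeps its hydrogen.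

The forecaster thought that the trifluoromethyl group would lower the orbitals of partner A and make it a reluctant nucleophile. It reasoned that the acetyl group would activate partner B. The forecaster judged that this reluctance would raise the barrier slightly against that of a typical aryl nitrile oxide. For the geometry, the forecaster mistook C6 for the more nucleophilic end of partner A, which in a nitrile oxide is the oxygen, and mistook C4 for the more electrophilic alkyne carbon, which is C1, the one farther from the acetyl group. It concluded that C6-C4 should be the shorter forming bond at the transition state and O9-C1 the longer one. The forecaster pictured both partners staying close to their isolated geometries, and it concluded that the transition state would be early.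

Now the calculation. The path runs in one stage, and the saddle point has a single imaginary frequency of 409i cm-1. C6-C4 makes up 67% of the stretching of the two forming bonds in the imaginary mode, and O9-C1 makes up 33% of the stretching of the two forming bonds in the imaginary mode.

Take the carbon-carbon contact: the optimised structure has C6-C4 at 2.24 Å at the transition state. The forecast of 2.22 Å for C6-C4 proved 0.02 Å too short, which counts as a hit. The carbon-oxygen contact is the second length to read, and the same structure has O9-C1 at 2.33 Å. The forecast of 2.50 Å for O9-C1 proved 0.17 Å too long. The closed ring has C6-C4 at 1.44 Å at the product end of the path and O9-C1 at 1.33 Å.

Lengths alone leave the position on the path open, and the bonds must be described by their order as well. Charges are IAO charges and bond orders are Wiberg bond orders in the IAO basis, at B3LYP-D3(BJ)/def2-SVP. At the saddle point, the bond order of C6-C4 at the transition state, 0.25, and that of O9-C1, 0.21, are about the same. C6-C4 has made 21% of its change in bond order at the transition state, and O9-C1 has made 17% of its change in bond order. The two forming bonds have made 19% of their change in bond order on average. The blind forecast that the transition state would be early holds: this is an early transition state. Inside the two partners the computed structure carries a bond order of 1.47 for N7-O9 at the transition state, a bond order of 2.12 for C6-N7 and a bond order of 2.58 for C4-C1.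

Now the energies. Energies are given in free energy (low modes after Grimme, 1 atm) at ωB97M-V/def2-TZVP//B3LYP-D3(BJ)/def2-SVP in the gas phase and a barrier is counted from the complex of the two partners, unless something else is named. Bringing the two molecules into their transition-state shapes has a price, and the electronic distortion energy of partner A at B3LYP-D3(BJ)/def2-SVP in the gas phase, 16.0 kcal/mol, is larger than that of partner B, 5.2 kcal/mol. The 16.0 kcal/mol of electronic energy to distort partner A, the 5.2 kcal/mol of electronic energy to distort partner B and the electronic interaction energy of -14.0 kcal/mol between them add up to the barrier of 7.2 kcal/mol in electronic energy above the separated molecules at B3LYP-D3(BJ)/def2-SVP in the gas phase. For the step as a whole, the calculation has a reaction energy of -79.7 kcal/mol at ωB97M-V/def2-TZVP//B3LYP-D3(BJ)/def2-SVP in the gas phase, in free energy (low modes after Grimme, 1 atm), between the minima at the two ends of the path. Finally, the complex of the two partners faces a 17.7 kcal/mol barrier at ωB97M-V/def2-TZVP//B3LYP-D3(BJ)/def2-SVP in the gas phase, in free energy (low modes after Grimme, 1 atm), above the complex of the two partners. The blind forecast of 18.0 kcal/mol for the barrier in free energy (low modes after Grimme, 1 atm) above the complex of the two partners at ωB97M-V/def2-TZVP//B3LYP-D3(BJ)/def2-SVP in the gas phase proved 0.3 kcal/mol too high, which counts as a hit.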